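Let us start with what the forecaster has in front of it: the two structures, the bonds that change, the level and the medium, and not one number from the calculation. We write the step on the board as drawn: `C=CC[N:2]=[N+:4]=[N-:5].Fc1cc(F)cc(C[C:7]#[CH:8])c1>>C=CC[n:2]1[n:4][n:5][cH:8][c:7]1Cc1cc(F)cc(F)c1`. As drawn, from left to right, this step is a 1,3-dipolar cycloaddition of an azide to an alkyne. Partner A is `C=CC[N:2]=[N+:4]=[N-:5]`, which bears N2, N4 and N5, and partner B is `[CH:8]#[C:7]Cc1cc(F)cc(F)c1`, which bears C7 and C8.

Let us read the drawing slowly. N2 carries the allyl group, and N5 stands at the open end of the chain of three nitrogens. C7 carries a methylene that leads to the difluorophenyl ring, and C8 carries a hydrogen. Two bonds form, N2-C7 and N5-C8. The product holds a five-membered ring, and in it the allyl group and the difluorobenzyl group sit on neighbouring ring atoms.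

The forecaster reasoned that neither partner was activated. It reasoned that the allyl group would neither donate nor withdraw strongly. It thought that the methylene would insulate the triple bond from the difluorophenyl ring. The forecaster concluded that this pairing should be the hardest case for a cycloaddition. It judged that contact between the two side arms would add a little to the barrier.

For the two lengths, the forecaster mistook N5 for the more nucleophilic end of the dipole, which in an azide is the substituted nitrogen, N2, and it argued that C8 should be the more accessible carbon. It expected N5-C8 to be the more advanced bond, and it expected N2-C7 to stay longer between its two substituted atoms. The forecaster pictured both partners as strongly bent at the saddle point, and it concluded that the transition state would be central.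

Now we turn to the calculation, and we fix our terms before any energy goes on the board. Unless something else is named, barriers are counted from the complex of the two partners and given in electronic energy, in the gas phase, at ωB97M-V/def2-TZVP//B3LYP-D3(BJ)/def2-SVP. The path runs in one stage, and its saddle point carries a single imaginary frequency of 422i cm-1.

What does each partner pay to reach its transition-state shape? The electronic distortion energy of partner B at B3LYP-D3(BJ)/def2-SVP in the gas phase, 8.6 kcal/mol, is smaller than that of partner A, 19.2 kcal/mol. Set against that stands an electronic interaction energy of -17.3 kcal/mol between the two distorted partners at the transition state at B3LYP-D3(BJ)/def2-SVP in the gas phase. The frontier orbitals give us a second view of the pair. The gap from the HOMO of partner A to the LUMO of partner B at B3LYP-D3(BJ)/def2-SVP, 6.4 eV, and the gap from the HOMO of partner B to the LUMO of partner A at B3LYP-D3(BJ)/def2-SVP, 6.2 eV, are about the same.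

How high is the climb? The calculation offers a barrier that comes to 10.4 kcal/mol above the separated molecules, in electronic energy at B3LYP-D3(BJ)/def2-SVP in the gas phase as one figure. The figure we want for our comparison is a barrier that comes to 23.7 kcal/mol above the complex of the two partners, in electronic energy at ωB97M-V/def2-TZVP//B3LYP-D3(BJ)/def2-SVP in the gas phase. The blind forecast of 27.0 kcal/mol for the barrier in electronic energy above the complex of the two partners at ωB97M-V/def2-TZVP//B3LYP-D3(BJ)/def2-SVP in the gas phase lies 3.3 kcal/mol over the calculated value. The step as a whole carries a -70.5 kcal/mol reaction energy between the minima at the two ends of the path, in electronic energy at ωB97M-V/def2-TZVP//B3LYP-D3(BJ)/def2-SVP in the gas phase.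

Back to the saddle point, and to the two new contacts. The optimised structure has N2-C7 measuring 2.23 Å at the transition state. The forecast of 2.28 Å for N2-C7 is 0.05 Å longer than the calculated value and counts as a hit. On the other side of the ring-to-be, the geometry shows N5-C8 measuring 2.11 Å. The forecast of 2.15 Å for N5-C8 is 0.04 Å longer than the calculated value and counts as a hit. For scale, we write beside them N2-C7 measuring 1.37 Å at the product end of the path and N5-C8 measuring 1.36 Å.

To follow the bonding we need one more convention. Bond orders are Wiberg bond orders in the IAO basis and charges are IAO charges, at B3LYP-D3(BJ)/def2-SVP. The saddle point shows an N2-C7 bond order of 0.26 at the transition state and an N5-C8 bond order of 0.33. The old bonds of the azide chain and the alkyne stand at an N2-N4 bond order of 1.47, an N4-N5 bond order of 2.08 and a C7-C8 bond order of 2.52.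

How far have the two new bonds come? N2-C7 has made 20% of its change in bond order, and N5-C8 has made 25% of its change in bond order. On average the two forming bonds stand at 22% of their change in bond order, and the calculation adds a synchronicity of 0.91 at the transition state. The blind forecast that the transition state would be central does not hold: the saddle point is early.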